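Which bonds change in this step, and how high does the calculation put its barrier?

Begin with the groups on the reacting atoms, which can be read straight from the drawing: `C[C:2](=O)[C@:1]1(C)[CH:4]=[CH:6][C:5](C(=O)C(F)(F)F)=[CH:7]1>>C[C:2](=O)[C@@H:7]1[C:1](C)=[CH:4][CH:6]=[C:5]1C(=O)C(F)(F)F`. The step drawn here, read from left to right, is a [1,5]-sigmatropic shift of an acyl group around a cyclopentadiene ring.

The reactant has a five-membered ring of carbon atoms with two double bonds in it. The one saturated ring atom is C1, and it carries a methyl group and an acetyl group, whose carbonyl carbon is C2. Next to C1 on one side stands C7, which bears one hydrogen and is doubly bonded to C5. C5 carries the trifluoroacetyl group, a carbonyl joined to a trifluoromethyl group. Next to C1 on the other side stands C4, doubly bonded to C6, and each of these two atoms bears one hydrogen. C6 is joined to C5 by a single bond.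

Now read across the arrow. C2-C1 breaks and C2-C7 forms, so the acetyl group leaves C1 and ends up on C7, its ring neighbour. The double bonds of the ring are redrawn in the same step: C1-C4 rises to a double bond, C5-C6 rises to a double bond, C7-C5 drops to a single bond and C6-C4 drops to a single bond. In the product the saturated ring atom is C7, bearing the acetyl group and its hydrogen, and C1 keeps the methyl group as its one substituent. The drawing marks C1 as a stereocentre on the left and C7 on the right.

Geometries from B3LYP-D3(BJ)/def2-SVP; on them electronic energies in the gas phase, barriers from the reactant at its lowest located minimum. This step's barrier is 21.1 kcal/mol at B3LYP-D3(BJ)/def2-SVP and 24.6 kcal/mol at ωB97M-V/def2-TZVP: it moves by +3.5 kcal/mol. The class's own record, 136 steps computed alike: a median move of +2.2 kcal/mol, eight of ten from 0.0 kcal/mol to +3.3 kcal/mol: this step lies over the upper end of that span. In eight of ten or more of these steps the class's median, added to the barrier at B3LYP-D3(BJ)/def2-SVP, gave the barrier at ωB97M-V/def2-TZVP to within 2.2 kcal/mol: on a next step of the class computed alike allow for that much. On this step itself 21.1 kcal/mol with the median added gives 23.3 kcal/mol, 1.3 kcal/mol from the 24.6 kcal/mol at ωB97M-V/def2-TZVP: within that allowance; the allowance is the longer of the span's two sides, so a step beyond the span's nearer end can still lie within the allowance; with nothing added the two barriers lie 3.5 kcal/mol apart; this step is one of the 136 steps counted.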